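`CC(C)[C:1]#[N+:5][O-:8].FC(F)(F)[C:9]#[CH:4]>>CC(C)[c:1]1[n:5][o:8][cH:4][c:9]1C(F)(F)F`

`CC(C)[C:1]#[N+:5][O-:8].CS[C:9]#[CH:4]>>CS[c:9]1[c:1](C(C)C)[n:5][o:8][cH:4]1`

The two reactions drawn here belong to one class: read from left to right, each is a 1,3-dipolar cycloaddition of a nitrile oxide to an alkyne.

The trifluoromethyl member and the methylthio member share one nitrile oxide: an isopropyl group stands on C1, C1-N5 is a triple bond, and N5 is bonded to O8, with a formal positive charge on N5 and a formal negative charge on O8. Both alkynes contain the triple bond C9-C4, and C4 carries a hydrogen. Two bonds form in each member: C1-C9 joins the nitrile oxide carbon to the substituted alkyne carbon, and O8-C4 joins the oxygen to the alkyne carbon that bears the hydrogen. C1, N5, O8, C4 and C9 thereby make up a ring of five atoms. C1-N5 and C9-C4, triple in the reactants, remain as ring bonds. The one group that is changed stands directly on C9, an atom of the new bond C1-C9: the trifluoromethyl member has a carbon bearing three fluorines there, and the methylthio member has a sulfur bearing a methyl group. The products are isoxazoles with the isopropyl group on C1, the varied group on C9 and the hydrogen on C4.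

The numbers compared are electronic energies at B3LYP-D3(BJ)/def2-SVP; one set of geometries, from the gas phase, serves both media; which barrier is the lower is said only for gaps over 1.0 kcal/mol; either member's barrier starts from the separated molecules.

The trifluoromethyl member's barrier stands at 4.7 kcal/mol and the methylthio member's at 8.1 kcal/mol in the gas phase; the gap is 3.4 kcal/mol, and the lower barrier is the trifluoromethyl member's.

In a conductor-like polarizable continuum model of acetonitrile one finds a barrier of 7.9 kcal/mol for the trifluoromethyl member and of 10.9 kcal/mol for the methylthio member: the trifluoromethyl member has the lower barrier, by 3.0 kcal/mol.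

Between the gas phase and the conductor-like model of acetonitrile the two barriers move by +3.2 kcal/mol (the trifluoromethyl member) and +2.8 kcal/mol (the methylthio member); the methylthio member's barrier less the trifluoromethyl member's makes a gap of +3.4 kcal/mol before the change and of +3.0 kcal/mol after, a move of 0.4 kcal/mol.

Taking the counted pairs of the class together, 342 pairs of 234 reactions, barriers move by 2.0 kcal/mol in the median, gaps by 0.3 kcal/mol, each taken without its sign; in eight of ten pairs the gap moves by 0.9 kcal/mol at most; where the gap is called in the gas phase, in 180 pairs, the order holds in the conductor-like model of acetonitrile in 152, turns in none and is too close to call in 28; this pair is among those counted.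

If a further pair of this class is in question, the gap in the conductor-like model of acetonitrile is estimated as the gap in the gas phase, plus or minus 0.9 kcal/mol in eight cases of ten; the barriers themselves move at least twice as far: 2.0 kcal/mol in the median against 0.3 kcal/mol; the 0.9 kcal/mol comes from the spread of the gaps' moves and says nothing of the error of the continuum model.

Worked on this pair: a move of 0.4 kcal/mol, within the allowance of 0.9 kcal/mol; the trifluoromethyl member has the lower barrier in the gas phase and in the conductor-like model of acetonitrile alike: the order holds.

How often such an estimate holds was counted on some computed cases of the class; for further cases it may hold less often.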